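Let us take stock of what the forecaster could see, and what not. It saw the two drawn structures, the bonds that change, the method and the medium. It saw no energy, no length and no bond order from the calculation.

You can read the same drawings yourself. The reactant is `C[C@H]1C[C@@H:9]([OH:5])[CH:8]=[CH:2]1`, a ring of five carbons with a methyl group and a hydroxyl group. The product is `C[C@H]1C[CH:9]=[CH:8][C@H:2]1[OH:5]`. What changes between the two pictures? C9-O5 breaks and C2-O5 forms. C9-C8 rises to a double bond, and C8-C2 drops to a single bond. The reacting atoms O5, C9, C8 and C2 form a ring of four atoms at the saddle point. Nothing else in the molecule changes its bonding.

How did the forecaster reason from there? The forecaster pictured the oxygen keeping contact with both carbon termini at once, in a cyclic arrangement of four electrons. It reasoned that such an arrangement would be electronically awkward. With no solvent and no acid to help the carbon-oxygen bond break, the forecaster expected the barrier to be large. The forecaster thought that the two sides should be close to each other in enthalpy. From that balance it reasoned that the transition state should be central, with the oxygen bridging the three carbons. The forecaster expected both carbon-oxygen distances to be long, and it guessed that they would be close to equal. It thought that the methyl neighbour of C2 might lengthen the forming bond by a very small amount.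

Now the geometry. In the reactant the calculation gives C9-O5 measuring 1.44 Å in the reactant as the data set optimised it. In the product it gives C2-O5 measuring 1.44 Å in the product as the data set optimised it. And where does the oxygen sit at the saddle point? There the calculation gives C9-O5 at 2.28 Å and C2-O5 at 2.29 Å at the transition state.

You will want bond orders next, and one word on what they mean here: the bond orders are of Wiberg's kind, in the IAO basis and the charges are IAO charges, at B3LYP-D3(BJ)/def2-SVP on the data set's geometries. At the saddle point the oxygen has a C9-O5 bond order of 0.35 at the transition state and a C2-O5 bond order of 0.36. The carbon frame shows a C9-C8 bond order of 1.46 and a C8-C2 bond order of 1.45. How far has each carbon-oxygen bond come? C9-O5 has made 66% of its change in bond order, and C2-O5 has made 36% of its change in bond order. For the pair as a whole, on average the two forming and breaking bonds stand at 51% of their change in bond order. What about the charge on the oxygen? The calculation gives a charge of -0.54 e on O5 in the reactant as the data set optimised it, and then a charge of -0.75 e on O5 at the transition state.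

Only now do we need energies, and a convention for them: the level is B97-D3/def2-mSVP in the gas phase and the energies are given in enthalpy, unless something else is named; a barrier is counted from the reactant as the data set optimised it. The data set of Grambow, Pattanaik and Green gives the geometries and the energies at B97-D3/def2-mSVP; ours, on these geometries, are the bond orders, the charges and any energy named at B3LYP-D3(BJ)/def2-SVP; for the saddle point the set checked that the motion of the imaginary mode fits the bonds that change, and it reports no path followed down from it. The data set lists this step in the opposite direction: the side told here as the reactant is the one that it lists as the product, and the barrier told here is counted from the data set's own energies of the saddle point and of that side. How high is the climb? The calculation gives a barrier of 58.3 kcal/mol in enthalpy at B97-D3/def2-mSVP in the gas phase (above the reactant as the data set optimised it). For the two sides it gives a reaction energy of -2.4 kcal/mol in enthalpy at B97-D3/def2-mSVP in the gas phase (between the two sides as the data set optimised them). The way back has a 60.7 kcal/mol reverse barrier in enthalpy at B97-D3/def2-mSVP in the gas phase (above the product as the data set optimised it).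

Let us go through the items one at a time. On the position of the transition state: the blind forecast that the transition state would be central holds: this is a central transition state. On the breaking bond: the blind forecast of 2.04 Å for C9-O5 at the transition state came out 0.24 Å too short. On the forming bond: the forecast of 2.08 Å for C2-O5 came out 0.21 Å too short. On the barrier: the blind forecast of 46.0 kcal/mol for the barrier in enthalpy at B97-D3/def2-mSVP in the gas phase (above the reactant as the data set optimised it) came out 12.3 kcal/mol too low.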